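The bonds to make in `C/[N+:4]([CH2-:2])=[CH:3]/C#N.NC(=O)[CH:9]=[CH2:8]>>C[N:4]1[CH2:2][C@@H:9](C(N)=O)[CH2:8][C@H:3]1C#N` are C3-C8 and C2-C9, and no bond has to break outright. C8-C9 drops to a single bond in the same step.

Start with the partner `[CH2-:2]/[N+:4](C)=[CH:3]\C#N`. It holds a chain of three atoms: C2, N4 and C3. N4 carries a formal positive charge and a methyl group. C2 is a methylene end with a formal negative charge. C3 carries one hydrogen and the cyano group, and it is joined to N4 by a double bond as drawn. The two ends of that chain, C2 and C3, are the atoms that take up new bonds.

The other partner, `[CH2:8]=[CH:9]C(N)=O`, brings two carbons to the job. C8 is the methylene end of its double bond, and C9 is the carbon that bears the primary amide group.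

Now follow the labels through to the product, `C[N:4]1[CH2:2][C@@H:9](C(N)=O)[CH2:8][C@H:3]1C#N`. C3 is bonded to C8, and C2 is bonded to C9. Walk round the ring: N4, C2, C9, C8, C3 and back to N4. That is five ring atoms, four carbons and one nitrogen. The methyl group stays on N4, the cyano group stays on C3 and the amide group stays on C9, with C8 sitting between the two substituted ring carbons. N4 now has three single bonds, to the methyl group, C2 and C3, and it carries no formal charge. C2 has lost its formal negative charge as well. C3 and C9 are both stereocentres in the product as drawn, each with one hydrogen.

What this ring costs is the height of the barrier on this path, and the transition state in question has the exo shape, with the amide carbonyl group s-trans to the reacting C8-C9 double bond.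

Each number in a solvent rests on single points at the gas-phase geometries, in electronic energy at B3LYP-D3(BJ)/def2-SVP, and is set against the gas phase; the barrier is counted from the complex of the two partners; up to 0.5 kcal/mol counts as about the same. The calculation gives a barrier of 4.5 kcal/mol in the gas phase. For acetonitrile, the conductor-like model raises the barrier by 0.1 kcal/mol; SMD raises it by 0.4 kcal/mol: both count as about the same as in the gas phase. For toluene, the conductor-like model raises the barrier by 0.1 kcal/mol; SMD raises it by 0.5 kcal/mol: both count as about the same as in the gas phase. Acetonitrile and toluene leave the barrier about where the other does, 0.0 kcal/mol apart, both in the conductor-like model. Charges are IAO charges. The labelled atoms are C2, N4 and C3 of the three-atom chain and C8 and C9 of the amide partner, and at them C3-C8 and C2-C9 form and C8-C9 drops to a single bond. The labelled atoms bear 0.13 e less charge, whatever its sign, at the transition state than at the reactant end of the path. Take 100 steps computed alike whose labelled atoms bear over 0.10 e less charge, signs aside, at the transition state: acetonitrile in the conductor-like model lowers the barrier in 31 of them, leaves it about the same in 35 and raises it in 34; this step is among the 35 with about the same barrier; in SMD acetonitrile leaves this step's barrier about the same.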